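Which bonds have to be made and broken in `COc1ccc([C:9]#[N+:3][CH2-:7])cc1.C[CH:5]=[CH2:6]>>COc1ccc([C:9]2=[N:3][CH2:7][CH2:6][C@@H:5]2C)cc1`, and what can its barrier tell me about a further step?

The step drawn here, read from left to right, is a 1,3-dipolar cycloaddition of a nitrile ylide to an alkene.

The bonds to make are C9-C5 and C7-C6, and both form in this step. C5-C6 drops to a single bond. No pair of atoms bonded on the left comes apart on the right. In the first reactant, C9 is triply bonded to N3, which carries a formal plus charge, and N3 is singly bonded to C7, a methylene end with a formal minus charge. C9 also carries a benzene ring with a methoxy group in the para position. The second reactant is propene: C6 is its terminal methylene end, and C5 carries a methyl group and one hydrogen. In the product, C9, N3, C7, C6 and C5 make a five-membered ring. The triple bond at N3 is drawn double there, and N3 and C7 carry no formal charge. C5 is a stereocentre with one configuration drawn, bonded to C9, C6, the methyl group and one hydrogen.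

The structures are the gas-phase ones throughout, and a solvent model is laid on them in single-point calculations; a barrier is counted from the separated molecules; one level serves throughout, B3LYP-D3(BJ)/def2-SVP, and the energies are electronic. For this step the calculation gives a barrier of 4.3 kcal/mol in the gas phase and of 6.0 kcal/mol in a conductor-like polarizable continuum model of acetonitrile: a change of +1.7 kcal/mol. Among the steps counted for the class, 166 in all, the shift of the barrier has +1.8 kcal/mol as its median and +0.8 kcal/mol to +2.7 kcal/mol as the span of eight in ten; this step, itself counted, lies within that span. Turning to a further step of this class, add 1.8 kcal/mol to the value in the gas phase, and the result estimates that step's barrier in the conductor-like model of acetonitrile; the margin that goes with the estimate is 1.0 kcal/mol (so far does the span reach from its median); such a margin leaves the continuum model's own error aside; with 1.0 kcal/mol of margin on 1.8 kcal/mol, eight cases of ten share the sign of the shift, while its size runs from +0.8 kcal/mol to +2.7 kcal/mol. For the step at hand, 4.3 kcal/mol plus 1.8 kcal/mol gives 6.1 kcal/mol; the calculation in the conductor-like model of acetonitrile gives 6.0 kcal/mol, so that 0.1 kcal/mol lies between the two, inside the margin; had nothing been added, 1.7 kcal/mol would lie between the two.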